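Bonds to account for in `CC(C)(C)[C:8]#[N+:9][N-:4]C.[CH:1]#[CH:3]>>CC(C)(C)[c:8]1[n:9][n:4](C)[cH:3][cH:1]1`: C8-C1 and N4-C3 are the new ones. Both triple bonds of the left side stand as ring bonds on the right, and no bond is broken outright. As drawn, from left to right, this step is a 1,3-dipolar cycloaddition of a nitrile imine to an alkyne.

Left side, two molecules. `C[N-:4][N+:9]#[C:8]C(C)(C)C` is a chain of C8, N9 and N4: C8 carries a tert-butyl group and is triple-bonded to N9, which bears the formal positive charge, while N4 bears the formal negative charge and a methyl group. N9, the middle atom, has no substituent and gets no new bond. `[CH:1]#[CH:3]` is acetylene, with C1 triple-bonded to C3 and one hydrogen on each carbon.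

Right side, one molecule: `C[n:4]1[cH:3][cH:1][c:8](C(C)(C)C)[n:9]1`, a pyrazole, with a ring of five atoms in the order C8, N9, N4, C3, C1, closed by the two new bonds. Each new bond joins a substituted end of the chain to a carbon with one hydrogen. The product is drawn with no formal charges, and every atom of both molecules ends up in it.

The comparison is of electronic energies in the gas phase; each reaction energy is taken between the separate, relaxed molecules of the two sides; both levels are run on one set of geometries, from B3LYP-D3(BJ)/def2-SVP. For this step the calculation gives a reaction energy of -108.2 kcal/mol at B3LYP/def2-SVP and of -113.8 kcal/mol at B3LYP-D3(BJ)/def2-SVP: the reaction energy shifts by -5.6 kcal/mol. Over 384 counted steps of this class, the median shift is -7.7 kcal/mol, with eight of ten between -9.7 kcal/mol and -5.3 kcal/mol; among those counted, this step lies inside that span. With a further step of this class in hand, take 7.7 kcal/mol off the value at B3LYP/def2-SVP, and the result estimates that step's reaction energy at B3LYP-D3(BJ)/def2-SVP, usually to within 2.4 kcal/mol, that span's farthest reach from its median; what the margin covers is the shift's spread among the counted steps, not the error of either level. Applied to this step, the rule turns -108.2 kcal/mol into -115.9 kcal/mol (less 7.7 kcal/mol); at B3LYP-D3(BJ)/def2-SVP the calculation gives -113.8 kcal/mol, 2.1 kcal/mol away, inside the margin.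

How often such an estimate holds was counted on some computed cases of the class; for further cases it may hold less often.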